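Notes on one rearrangement, groups read off the drawing. In `C[C:5](=O)[C@@H:4](C)/[C:7](N)=[CH:6]/O>>C[C:5](=O)[C@:7]1(N)[C@@H:6](O)[C@@H:4]1C`, C4 carries a hydrogen, a methyl group and an acetyl group whose carbonyl carbon is C5, and its fourth bond goes to C7. What is called its class here: steps of two public data sets, computed anew, whose bonds form, break and change in order between the same elements and in the same pattern as this one's. C5 is a ketone carbon: it has a double bond to its oxygen, a methyl group on one side and C4 on the other. C7 is one end of a carbon-carbon double bond and bears an amino group. C6, the other end, bears a hydrogen and a hydroxyl group. So the reactant is an open chain with a ketone and an alkene that has an amino group at one end and a hydroxyl group at the other. C4 stands between these two parts, bonded to both C5 and C7, and it is drawn as a stereocentre. There is no ring anywhere in this molecule.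

Now the bonds. C4-C5 breaks, which takes the acetyl group off C4. C5-C7 forms, so the acetyl group ends up on the neighbouring carbon. C4-C6 forms, and C7-C6 drops to a single bond. C4 stays bonded to C7. No hydrogen changes place, and the oxygen and the methyl group of the acetyl group stay on C5.

The product is a cyclopropane, and its new three-membered ring is made of C4, C6 and C7. C7 now bears the amino group and the acetyl group, and all three ring carbons are drawn with a defined configuration. At the saddle point the reacting atoms form a ring of four atoms.

Gas phase, electronic energies, barriers from the minimum at the reactant end of the path; the geometries come from B3LYP-D3(BJ)/def2-SVP. At M06-2X/def2-TZVP this step's barrier is 67.9 kcal/mol, at ωB97M-V/def2-TZVP 68.1 kcal/mol: a move by +0.2 kcal/mol. Over 256 steps of the class, computed alike, that change has a median of +0.8 kcal/mol; its middle eight tenths run from -0.4 kcal/mol to +2.1 kcal/mol: this step lies inside that span. A next step of this class computed alike: its barrier at M06-2X/def2-TZVP plus the class's median, give or take 1.3 kcal/mol, is what to expect at ωB97M-V/def2-TZVP: it held in eight of ten or more of these steps. This step's own sum, 68.7 kcal/mol, misses its barrier at ωB97M-V/def2-TZVP by 0.6 kcal/mol: within the allowance; without the median added the miss is 0.2 kcal/mol; this step is one of the 256 steps counted.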